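Which bonds does `c1cc(-[c:8]2nc[cH:4][n:5][n:3]2)co1.CC(C)[C:9]#[CH:1]>>CC(C)[c:9]1[c:8](-c2ccoc2)nc[cH:4][cH:1]1.[N:3]#[N:5]` make and break, and what barrier does this step carry? As drawn, from left to right, this step is a Diels-Alder reaction of a triazine or pyridazine with an alkyne in which dinitrogen leaves in the same kinetic step. From the saddle point the path followed at this level leads down to the aromatic ring and dinitrogen and passes the bicyclic adduct's geometry without stopping at a minimum.

C4-C1 and C8-C9 have to be made, and C4-N5 and N3-C8 have to be broken. The triazine `[cH:4]1cn[c:8](-c2ccoc2)[n:3][n:5]1` is a six-membered ring of three nitrogens and three carbons. Going round from C8, the ring runs through N3, N5 and C4, then through an unlabelled carbon bearing one hydrogen and an unlabelled nitrogen that closes back onto C8. C8 and C4 thus stand opposite each other, with N3 and N5 between them on one side. C8 bears a furan ring, attached through a furan carbon that is not bonded to the furan oxygen. C4 bears one hydrogen. The alkyne `[CH:1]#[C:9]C(C)C` has its triple bond between C1 and C9: C1 is the terminal carbon and bears one hydrogen, and C9 bears an isopropyl group. N3 and N5 lose their ring bonds and leave as `[N:3]#[N:5]`, in which N5-N3 is the triple bond. The new six-membered ring of `CC(C)[c:9]1[cH:1][cH:4]cn[c:8]1-c1ccoc1` is a pyridine, and its one nitrogen is the unlabelled nitrogen bonded to C8. C1-C9, the triple bond of the alkyne, is now a ring bond of the pyridine. C8 now bears the furan ring, C9 the isopropyl group, and C4 and C1 one hydrogen each.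

Electronic energies in the gas phase, barriers from the separated molecules; both levels on geometries from B3LYP-D3(BJ)/def2-SVP. Between M06-2X/def2-TZVP and ωB97M-V/def2-TZVP this step's barrier moves by -0.7 kcal/mol: from 25.0 kcal/mol to 24.3 kcal/mol. Among the 296 steps of its class computed alike the median move is -0.5 kcal/mol; between -1.0 kcal/mol and -0.1 kcal/mol lie eight of ten: this step lies inside that span. In the median the class hardly moves, by -0.5 kcal/mol: what matters is the allowance; on a next step computed alike the M06-2X/def2-TZVP barrier and the class's median together estimate the barrier that ωB97M-V/def2-TZVP would give, allowance 0.5 kcal/mol: for eight of ten or more of the counted steps the allowance was enough. The bare distance between this step's two barriers is 0.7 kcal/mol; the median puts the sum at 24.5 kcal/mol, a distance of 0.2 kcal/mol: within the allowance. The 296 steps counted include this step.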